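The ring in which the bonds change holds six atoms at the saddle point of `CS[C:6](=[S:8])[O:7][C@H:3](CCC=O)[CH3:5]>>CS[C:6]([SH:8])=[O:7].O=CCC[CH:3]=[CH2:5]`: S8, H5, C5, C3, O7 and C6. In the reactant, C6 carries a methylsulfanyl group, the doubly bonded sulfur S8 and the oxygen O7. O7 is joined to C3, and C3 bears the methyl carbon C5 and a chain that ends in an aldehyde group. H5 is one of the three hydrogens on C5. Reading the two sides of the drawing, H5-S8 forms, H5-C5 breaks and C3-O7 breaks. On the product side, C5-C3 rises to a double bond, O7-C6 rises to a double bond and C6-S8 drops to a single bond. The aldehyde group and the methylsulfanyl group appear unchanged in the two products, `C=CCCC=O` and `CSC(=O)S`. The step drawn here, read from left to right, is a Chugaev elimination.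

The saddle point and the minima on both sides were optimised at B3LYP-D3(BJ)/def2-SVP in gas phase. How high is the barrier on these structures, what is the reaction energy, and how far does each number differ from level to level? Energies are given in electronic energy at B3LYP-D3(BJ)/def2-SVP in the gas phase and a barrier is counted from the reactant at its lowest located minimum, unless something else is named. The calculation places the saddle point at a barrier of 37.6 kcal/mol at B3LYP-D3(BJ)/def2-SVP in the gas phase, in electronic energy, above the reactant at its lowest located minimum. The whole step comes to a reaction energy of 20.8 kcal/mol at B3LYP-D3(BJ)/def2-SVP in the gas phase, in electronic energy, between the separate, relaxed molecules of the two sides.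

Single points on these structures come next. The saddle point now stands at a barrier of 43.5 kcal/mol at ωB97X-D/def2-SVP//B3LYP-D3(BJ)/def2-SVP in the gas phase, in electronic energy, above the reactant at its lowest located minimum. The whole step comes to a reaction energy of 21.3 kcal/mol at ωB97X-D/def2-SVP//B3LYP-D3(BJ)/def2-SVP in the gas phase, in electronic energy, between the separate, relaxed molecules of the two sides. In electronic energy in the gas phase, the change from B3LYP-D3(BJ)/def2-SVP to ωB97X-D/def2-SVP//B3LYP-D3(BJ)/def2-SVP raises the barrier, counted from the reactant at its lowest located minimum, by 5.9 kcal/mol.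

The next single point yields a barrier of 40.5 kcal/mol at ωB97X-D/6-311+G(d,p)//B3LYP-D3(BJ)/def2-SVP in the gas phase, in electronic energy, above the reactant at its lowest located minimum. For the step as a whole there is a reaction energy of 16.6 kcal/mol at ωB97X-D/6-311+G(d,p)//B3LYP-D3(BJ)/def2-SVP in the gas phase, in electronic energy, between the separate, relaxed molecules of the two sides. In electronic energy in the gas phase, the change from B3LYP-D3(BJ)/def2-SVP to ωB97X-D/6-311+G(d,p)//B3LYP-D3(BJ)/def2-SVP raises the barrier, counted from the reactant at its lowest located minimum, by 2.9 kcal/mol.

The calculation on the saddle point now gives a barrier of 39.1 kcal/mol at PBE0-D3(BJ)/def2-TZVP//B3LYP-D3(BJ)/def2-SVP in the gas phase, in electronic energy, above the reactant at its lowest located minimum. The two sides of the step stand apart by a reaction energy of 18.7 kcal/mol at PBE0-D3(BJ)/def2-TZVP//B3LYP-D3(BJ)/def2-SVP in the gas phase, in electronic energy, between the separate, relaxed molecules of the two sides. In electronic energy in the gas phase, the change from B3LYP-D3(BJ)/def2-SVP to PBE0-D3(BJ)/def2-TZVP//B3LYP-D3(BJ)/def2-SVP raises the barrier, counted from the reactant at its lowest located minimum, by 1.5 kcal/mol.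

The remaining single point yields a barrier of 47.6 kcal/mol at M06-2X/6-31G(d)//B3LYP-D3(BJ)/def2-SVP in the gas phase, in electronic energy, above the reactant at its lowest located minimum. For the step as a whole there is a reaction energy of 26.3 kcal/mol at M06-2X/6-31G(d)//B3LYP-D3(BJ)/def2-SVP in the gas phase, in electronic energy, between the separate, relaxed molecules of the two sides. In electronic energy in the gas phase, the change from B3LYP-D3(BJ)/def2-SVP to M06-2X/6-31G(d)//B3LYP-D3(BJ)/def2-SVP raises the barrier, counted from the reactant at its lowest located minimum, by 10.0 kcal/mol.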